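`CCC[C:4]#[N+:3][S-:1].NC(=O)[CH:9]=[CH2:5]>>CCC[C:4]1=[N:3][S:1][CH2:5][C@@H:9]1C(N)=O`

`CCC[C:4]#[N+:3][S-:1].O=C[CH:9]=[CH2:5]>>CCC[C:4]1=[N:3][S:1][CH2:5][C@H:9]1C=O`

Taken from left to right as drawn, the one reaction is a 1,3-dipolar cycloaddition of a nitrile sulfide to an alkene and so is the other.

The single change between the two reactions lies in the group on C9: a carbamoyl group in the carbamoyl member, a formyl group in the formyl member. On the left-hand side of each stands one and the same nitrile sulfide, with a propyl chain on C4, a triple bond from C4 to N3, and S1 on N3; N3 is drawn with a positive formal charge and S1 with a negative one. Beside it stands an alkene whose double bond joins C9 to the terminal methylene carbon C5. The right-hand side of each is a single molecule, a five-membered ring of S1, N3, C4, C9 and C5. Two bonds form, C4-C9 and S1-C5, and none breaks outright. C4-N3, triple on the left, is double on the right; C9-C5 drops to a single bond. The formal charges on N3 and S1 are gone. On the left-hand side the changed group is attached through its carbonyl carbon to C9, an alkene carbon. On the right-hand side it stands on that same atom, now a ring carbon between C4 and C5. The group therefore sits directly on an atom whose bonds change, and none of its own atoms takes part in a new bond.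

For both members the reaction energy is taken between the separate, relaxed molecules of the two sides, right-hand side less left-hand side; two reaction energies within 1.0 kcal/mol of each other are too close to call; otherwise the more negative one is named as the lower; the four numbers rest on the structures optimised in the gas phase; what is compared throughout is the electronic reaction energy at B3LYP-D3(BJ)/def2-SVP.

The carbamoyl member's reaction energy in the gas phase amounts to -44.4 kcal/mol, the formyl member's to -40.1 kcal/mol: a difference of 4.3 kcal/mol, and the carbamoyl member lies lower.

The reaction energies in a conductor-like polarizable continuum model of acetonitrile are -38.7 kcal/mol (the carbamoyl member) and -36.4 kcal/mol (the formyl member), so that the carbamoyl member lies 2.3 kcal/mol lower.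

Subtracting the carbamoyl member's reaction energy from the formyl member's gives the energy of a formal exchange: the formyl member's reaction forwards, the carbamoyl member's backwards.

The shifts from the gas phase to the conductor-like model of acetonitrile are +5.7 kcal/mol (the carbamoyl member) and +3.7 kcal/mol (the formyl member): the difference goes from +4.3 kcal/mol to +2.3 kcal/mol, a change of 2.0 kcal/mol.

From 621 reactions of this class 1,131 pairs were formed and counted: a reaction energy shifts by 2.7 kcal/mol in the median, a difference by 0.8 kcal/mol (sizes only); eight in ten differences change by 1.6 kcal/mol at most; of 879 pairs with a lower member in the gas phase, that member is still the lower in the conductor-like model of acetonitrile in 811, the other one in 2, and the call is too close in 66; this pair was itself counted.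

If the pair is a new one of this class, no correction is applied: the difference in the gas phase is taken over in the conductor-like model of acetonitrile, and eight times out of ten that misses by 1.6 kcal/mol or less; the ranking is kept in 811 of 879 ranked pairs; for a single reaction energy the median shift is 2.7 kcal/mol, two times the difference's 0.8 kcal/mol or more; the 1.6 kcal/mol reflects how the differences scatter, not how accurate the continuum model is.

The rule, applied to this pair, misses by 2.0 kcal/mol, outside the 1.6 kcal/mol allowed; the carbamoyl member stays the lower member, in the gas phase and in the conductor-like model of acetonitrile.

How often such an estimate holds was counted on some computed cases of the class; for further cases it may hold less often.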